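`CC(C)/[CH:5]=[S+:1]/[O-:6].CO/[CH:8]=[CH:9]\C`

Exam question: trace this step from the reactant end of its path to the product end, and say where the transition state lies and in what order the bonds change.

Answer: the bonds change in a ring of five reacting atoms, C5, S1, O6, C8 and C9. The step as drawn is `CC(C)/[CH:5]=[S+:1]/[O-:6].CO/[CH:8]=[CH:9]\C>>CO[C@@H:8]1[O:6][S:1][C@H:5](C(C)C)[C@@H:9]1C`. The step drawn here, read from left to right, is a 1,3-dipolar cycloaddition of a sulfine (a thiocarbonyl oxide) to an alkene. This sulfine has two forms, and this step starts from the one with the larger group on carbon across from the oxygen; its barrier and reaction energy count from that form alone.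

In the sulfine `CC(C)/[CH:5]=[S+:1]/[O-:6]`, S1 stands between C5 and O6: it carries the formal positive charge, O6 carries the formal negative charge, and C5 bears the isopropyl group and a hydrogen. The alkene `CO/[CH:8]=[CH:9]\C` joins C8, which bears the methoxy group, to C9, which bears the methyl group. The two ends of the three-atom unit C5, S1, O6 meet the two ends of C9-C8: C5 meets C9, and O6 meets C8. Two bonds form, C5-C9 and O6-C8, and C5-S1 and C9-C8 each drop to a single bond. S1 forms no new bond and stays in the ring between C5 and O6. In the product `CO[C@@H:8]1[O:6][S:1][C@H:5](C(C)C)[C@@H:9]1C`, C8 keeps its methoxy group, C9 its methyl group and C5 its isopropyl group. The path taken here is endo, with the methyl group as the reference group.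

For the numbers on this path, here the level is B3LYP-D3(BJ)/def2-SVP in the gas phase, energies are told in electronic energy and a barrier is measured from the complex of the two partners, save where something else is named. Throughout, bond orders are Wiberg bond orders in the IAO basis and charges are IAO charges. The atoms to watch are C5 and C9 on one side, O6 and C8 on the other: once 1% of the stretch of the path in which the bonds change lies behind, the electronic energy at B3LYP-D3(BJ)/def2-SVP in the gas phase has come to 4.4 kcal/mol above the complex of the two partners; C5-C9 measures 2.74 Å (bond order 0.07), O6-C8 measures 2.83 Å (0.04).

Where does the transition state lie? The transition state comes at 41% of the stretch of the path in which the bonds change. How high does it stand? The calculation gives a barrier that comes to 11.6 kcal/mol in electronic energy above the complex of the two partners at B3LYP-D3(BJ)/def2-SVP in the gas phase. Beside it stands a barrier that comes to 20.4 kcal/mol in electronic energy above the complex of the two partners at ωB97M-V/def2-TZVP//B3LYP-D3(BJ)/def2-SVP in the gas phase. How far have the bond changes come there? Judged by how far the bond changes have come at the transition state, 32% on average (under 40% early, over 60% late), the transition state is early; the per cent of the stretch says where it lies on the way, which is another measure. Which of the two new bonds has come further at that point? At the transition state, O6-C8 is less advanced than C5-C9.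

And do C5-C9 and O6-C8 change together or one after the other? Along the path C5-C9 changes before O6-C8. In numbers, C5-C9 reaches half of its change at 46% of the stretch of the path in which the bonds change, while O6-C8 reaches half of its change at 66% of that stretch. The path has a single stage.

Now O6 and C8 once more, with C5 and C9 beside them: once 98% of the stretch of the path in which the bonds change lies behind, the electronic energy at B3LYP-D3(BJ)/def2-SVP in the gas phase has come to 30.2 kcal/mol below the complex of the two partners; C5-C9 measures 1.58 Å (bond order 0.97), O6-C8 measures 1.60 Å (0.83). The path goes on beyond the point at 98% of that stretch: the energy there is still 7.6 kcal/mol above the minimum at the product end of the path. For the whole step the calculation gives a reaction energy that comes to -37.8 kcal/mol in electronic energy between the minima at the two ends of the path at B3LYP-D3(BJ)/def2-SVP in the gas phase. Oxidised sulfur needs a larger basis than def2-SVP. B3LYP-D3(BJ)/def2-SVP puts this step's reaction energy too low: on the same geometries ωB97M-V/def2-TZVP gives -33.1 kcal/mol.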